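Which bonds have to be made and broken between the labelled atoms of `COc1ccc([C:3]#[N+:9][O-:4])cc1.Cl[CH:7]=[CH2:2]>>COc1ccc([C:3]2=[N:9][O:4][C@H:7](Cl)[CH2:2]2)cc1`?

As drawn, from left to right, this step is a 1,3-dipolar cycloaddition of a nitrile oxide to an alkene.

Two bonds have to be made, C3-C2 and O4-C7, and both are new on the product side. No pair of atoms loses its connection outright; what goes is one bond from each of two multiple bonds. C2-C7 drops to a single bond, and C3-N9 is drawn triple on the reactant side and double on the product side. The reactant side holds two molecules. The nitrile oxide `COc1ccc([C:3]#[N+:9][O-:4])cc1` carries at C3 a benzene ring with a methoxy group para to the nitrile oxide carbon, and it has a formal positive charge on N9 and a formal negative charge on O4. Its partner `[CH2:2]=[CH:7]Cl` is chloroethene, with the chlorine on C7 and C2 as a methylene end. The product side holds one molecule, the isoxazoline `COc1ccc([C:3]2=[N:9][O:4][C@H:7](Cl)[CH2:2]2)cc1`, which has a five-membered ring and bears no formal charges. Of the two alkene carbons, the chlorine-bearing C7 is the one joined to the oxygen, and the methylene end C2 is the one joined to the aryl-bearing carbon. C7 is drawn as a stereocentre, in one configuration.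

In this class two molecules become one; each reaction energy is the difference between the separate, relaxed molecules of the two sides: what the product side has, less what the reactant side has; the level is B3LYP-D3(BJ)/def2-SVP in the gas phase, for geometries and harmonic frequencies too. A correction of +4.2 kcal/mol leads from this step's reaction energy of -46.5 kcal/mol in electronic energy to -42.3 kcal/mol with zero-point energy. Every vibration keeps some energy even at absolute zero, its zero-point energy; one molecule made from two has more vibrations than the two had together. Across all classes, over 22,029 computed steps in which two molecules become one (none larger than 28 non-hydrogen atoms), the middle one of the corrections is +4.5 kcal/mol; four in five stay between +3.4 kcal/mol and +5.6 kcal/mol; a step of an unknown class can go by this: add 4.5 kcal/mol to its electronic reaction energy, give or take 1.1 kcal/mol. That margin comes from the classes counted, most of them cycloadditions, and holds less often outside them. Among 1,539 counted steps of this class the median correction is +3.8 kcal/mol; +3.0 kcal/mol to +4.6 kcal/mol holds four in five; this step lies inside that range. The class's rule gives a further step's reaction energy with zero-point energy as its electronic reaction energy plus 3.8 kcal/mol, give or take 0.8 kcal/mol, that range's farthest reach from its median; neither margin says how accurate a reaction energy is at this level: each measures the spread of the correction. Worked on this step, the rule by the count of molecules gives -42.0 kcal/mol; computed: -42.3 kcal/mol; 0.3 kcal/mol apart, inside the count's margin of 1.1 kcal/mol. The class's rule yields -46.5 kcal/mol plus 3.8 kcal/mol, that is -42.7 kcal/mol, and leaves 0.4 kcal/mol to the computed -42.3 kcal/mol: inside the class's margin of 0.8 kcal/mol; the nearer estimate is the coarser one.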